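The groups beside each moving bond come first in my answer to you: which pair of rings is harder to spin? Here is molecule A, `[c:1]1([C:8](N2CCN(c3cc(OC)cc(OC)c3)CC2)=O)[c:4](-[c:10]2[cH:6]ccc[c:3]2[F:5])[c:2]([CH3:9])no1`, where C4-C10 ties an isoxazole to a benzene ring. Here is molecule B, `O=C(NC1CC1)c1[cH:19][c:12]([c:13]([CH3:14])c(c1)F)-[c:20]1[c:17]([F:15])c2nnc(n2c[c:18]1[F:16])C(C)C`, where C12-C20 ties a benzene ring to the pyridine ring of a fused triazolopyridine. The neural network potential OrbMol v2 yielded both geometries and energies. Everything below comes from those calculations, read alongside the drawings. The step, each time, is the passage of two linked aromatic rings through a common plane. At the moving part the drawings share a pattern: each bond has a methyl group on one ring, a fluorine on the other ring, and a ring hydrogen among its neighbours. They part at the fourth neighbour, which is a carbonyl carbon in molecule A and a second fluorine in molecule B, and the ring sizes part too, with a five-membered isoxazole in molecule A and six-membered rings at the bond in molecule B. These molecules differ in more than the groups next to the axis. Out beyond the bond, molecule A carries a piperazine amide ending in a dimethoxyphenyl ring, while molecule B carries an isopropyl group on its triazole, plus a cyclopropyl amide and a further fluorine on its benzene ring.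

Take molecule A in detail. Around C4-C10 of molecule A, C1 bears an acyl carbon, C2 bears a methyl group, C3 bears a fluorine and C6 bears a hydrogen. Note that C1 and C2 belong to the isoxazole, C1 beside the ring oxygen and C2 beside the ring nitrogen, while C3 and C6 belong to the benzene ring. Going through the plane brings C1 of molecule A past C6 and C2 past C3. At the saddle point the twist about C4-C10 of molecule A comes to 1°; it is about 55° at the start and about 55° at the end. The torsion C1-C4-C10-C3 of molecule A is -179° at the transition state. Now read the contacts, remembering that C8 is the carbonyl carbon and H9 sits on the methyl group. On the edge where C1 of molecule A faces C6, the closest contact at the transition state is C8···H6 at 2.26 Å. On the edge where C2 of molecule A faces C3, the closest contact at the saddle point is H9···F5 at 2.37 Å. The bond and the angle beside it are worth a look as well. C4-C10 of molecule A moves from 1.47 Å through 1.49 Å at the saddle point to 1.47 Å. The angle C4-C10-C3 of molecule A moves from 121° through 125° at the saddle point to 121°. Energies come next. Barriers count from the starting form, as gas-phase electronic energy. The computation shows a 7.4 kcal/mol barrier for molecule A. Each barrier comes from one starting conformer only. The same path carries a barrier of 6.2 kcal/mol for the way back of molecule A. The step of molecule A ends 1.2 kcal/mol above its start.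

Turn to molecule B and read it the same way. Around C12-C20 of molecule B, C19 bears a hydrogen, C13 bears a methyl group, C17 bears a fluorine and C18 bears a fluorine. Here C13 and C19 belong to the benzene ring, and C17 and C18 to the pyridine ring, with C17 bonded to a carbon shared with the triazole and C18 bonded to a ring carbon bearing hydrogen. Going through the plane brings C13 of molecule B past C17 and C19 past C18. The twist about C12-C20 of molecule B reads 4° at the saddle, against about 60° at the start and about 60° at the end. The torsion C13-C12-C20-C18 of molecule B measures 176° at the saddle. In the contacts, H14 belongs to the methyl group and H19 to C19. On the edge where C13 of molecule B faces C17, the closest contact at the transition state is H14···F15 at 2.18 Å. On the edge where C19 of molecule B faces C18, the closest contact at the saddle point is H19···F16 at 1.89 Å. Then comes the geometry at the bond itself. At the saddle point C12-C20 of molecule B comes to 1.52 Å; it is 1.49 Å at the start and 1.49 Å at the end. The angle C13-C12-C20 of molecule B moves from 121° through 128° at the saddle to 121°. On the energy side, the spin takes a climb of 21.7 kcal/mol to the saddle point for molecule B. The end of molecule B lies at 0.1 kcal/mol against the start, which counts as level.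

Before you quote any figure, remember where the figures come from. The potential imitates ωB97M-V with def2-TZVPD. Keep the extent of the search in mind too. Each molecule has a single computed saddle point here, and others may exist. Now set the two answers side by side for your question. Molecule B has the higher barrier, 14.3 kcal/mol above that of molecule A.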